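Which end of this ylide meets which end of the alkyne, and how high is the barrier for each pairing?

Let us start with the drawings and see what sits on the reacting atoms. One reactant is `C/[N+:5]([CH2-:6])=[CH:3]/[C:7](C)=O`. Here C3 carries an acetyl group through C7, N5 carries a methyl group, and C6 is a methylene end with no substituent. As drawn, N5 bears the formal positive charge, C6 bears the formal negative charge, and a double bond joins N5 to C3. The other reactant is `CC(C)[C:8]#[CH:2]`. Its C8 carries an isopropyl group, and its C2 carries a hydrogen.

Each molecule offers two reacting ends, so two pairings are possible. One is drawn as `C/[N+:5]([CH2-:6])=[CH:3]/[C:7](C)=O.CC(C)[C:8]#[CH:2]>>CC(C)[C:8]1=[CH:2][C@@H:3]([C:7](C)=O)[N:5](C)[CH2:6]1`: C3-C2 and C6-C8 form, giving `CC(=O)[C@@H]1C=C(C(C)C)CN1C`. This is the substituted carbon at unsubstituted carbon path. The other is drawn as `C/[N+:5]([CH2-:6])=[CH:3]/[C:7](C)=[O:9].CC(C)[C:8]#[CH:2]>>CC(C)[C:8]1=[CH:2][CH2:6][N:5](C)[C@@H:3]1[C:7](C)=[O:9]`: C3-C8 and C6-C2 form, giving `C[C:7](=[O:9])[C@@H:3]1[C:8](C(C)C)=[CH:2][CH2:6][N:5]1C`. This is the substituted carbon at substituted carbon path. Both products hold a five-membered ring with one nitrogen and one carbon-carbon double bond. They differ in what stands beside the acetyl-bearing carbon C3: the hydrogen-bearing C2 in one product, the isopropyl-bearing C8 in the other.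

What would one expect from the drawings alone? The forecaster reasoned that the acetyl group would draw density out of C3. It reasoned, probably mistakenly, that C6 would then be the more nucleophilic end and that C2 would be slightly more electrophilic (in the usual picture, the enolate-like C3 is the ylide's more nucleophilic end and C8 is the alkyne's more electrophilic one). The forecaster thought that this bias alone would pair C6 with C2 and C3 with C8. It judged that the bias would be weak in an unactivated alkyne. The forecaster argued that C3 meeting C8 would bring the acetyl group and the branched isopropyl group onto the same forming bond. It thought that the other pairing would spread the two groups to opposite sides of the new ring. The forecaster judged that the meeting of those groups would cost more than the small electronic gain. The forecaster expected that the substituted carbon at unsubstituted carbon path would have the lower barrier.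

The setting, unless another is named: electronic energy, ωB97M-V/def2-TZVP//B3LYP-D3(BJ)/def2-SVP, the gas phase, with a barrier measured from the separated molecules. The blind forecast that the substituted carbon at unsubstituted carbon path would have the lower barrier does not hold: the barrier in electronic energy above the separated molecules at ωB97M-V/def2-TZVP//B3LYP-D3(BJ)/def2-SVP in the gas phase on the substituted carbon at unsubstituted carbon path, 7.2 kcal/mol, and that on the substituted carbon at substituted carbon path, 6.7 kcal/mol, are about the same.

Now let us look at the geometry of each saddle point, where the forming bonds can be read directly. Both transition states have the s-cis shape: the oxygen of the carbonyl group on C3 stands on the same side of its bond to C3 as the double bond between C3 and N5. In the calculation, C3-C2 at the transition state of the substituted carbon at unsubstituted carbon path, 2.50 Å, is longer than C6-C8, 2.28 Å. At the other saddle point, C3-C8 at the transition state of the substituted carbon at substituted carbon path, 2.64 Å, is longer than C6-C2, 2.23 Å.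

Next, set the two energies side by side. In the calculation, the barrier in electronic energy above the separated molecules at ωB97M-V/def2-TZVP//B3LYP-D3(BJ)/def2-SVP in the gas phase of the substituted carbon at substituted carbon path and that of the substituted carbon at unsubstituted carbon path lie 0.5 kcal/mol apart, which counts as about the same. The substituted carbon at substituted carbon path and the substituted carbon at unsubstituted carbon path lie too close to name a winner.

What, then, can be said of the two saddle points beyond their energies? Bond lengths are one measure, and bond orders are another. By bond order is meant the Wiberg bond order in the IAO basis, at B3LYP-D3(BJ)/def2-SVP. The mean share of their change in bond order that the two forming bonds have made at the transition state of the substituted carbon at unsubstituted carbon path, 24%, and that at the transition state of the substituted carbon at substituted carbon path, 24%, are about the same. The transition state is early in both paths. Another measure compares the two forming bonds within each saddle point: the synchronicity at the transition state of the substituted carbon at substituted carbon path, 0.74, is smaller than that at the transition state of the substituted carbon at unsubstituted carbon path, 0.84.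

Each path ends at its ring product, and the two products can be compared as well. The reaction energy in electronic energy between the separate, relaxed molecules of the two sides at ωB97M-V/def2-TZVP//B3LYP-D3(BJ)/def2-SVP in the gas phase on the substituted carbon at unsubstituted carbon path, -70.8 kcal/mol, is higher than that on the substituted carbon at substituted carbon path, -71.9 kcal/mol.

The final comparison returns to the barriers, this time from the method used for the geometries: the barrier in electronic energy above the separated molecules at B3LYP-D3(BJ)/def2-SVP in the gas phase on the substituted carbon at substituted carbon path, 3.0 kcal/mol, is lower than that on the substituted carbon at unsubstituted carbon path, 4.1 kcal/mol.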